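`C[CH:9]=[N+:1]=[N-:6].CCN=[C:3]=[S:2]`

The ring in which the bonds change holds five atoms: C9, N1, N6, C3 and S2. The step that builds it is `C[CH:9]=[N+:1]=[N-:6].CCN=[C:3]=[S:2]>>CC/N=[C:3]1/[N:6]=[N:1][C@@H:9](C)[S:2]1`. The step drawn here, read from left to right, is a 1,3-dipolar cycloaddition of a diazo compound to an isothiocyanate. This way round at the carbon-sulfur double bond is one of several ways in which these two partners could add: at either double bond of the isothiocyanate group, and either way round at each; calculation alone does not settle which way such partners take in an experiment.

In `C[CH:9]=[N+:1]=[N-:6]` a chain of three atoms runs from C9 through N1 to N6: C9 carries a methyl group and a hydrogen, N1 bears the formal positive charge and N6 the formal negative charge. In `CCN=[C:3]=[S:2]` the atom C3 stands between S2 and a nitrogen that carries the ethyl group. The three atoms of the diazo unit span the atoms C3 and S2 of the isothiocyanate group, and a ring of five closes. Two bonds form: C9-S2 joins the carbon end of the diazo unit to sulfur, and N6-C3 joins its terminal nitrogen to the carbon of the isothiocyanate group. C9-N1 drops to a single bond, and S2-C3 drops to a single bond. In the drawn product `CC/N=[C:3]1/[N:6]=[N:1][C@@H:9](C)[S:2]1`, N1 and N6 are joined by a double bond inside the ring, C3 keeps a double bond to the nitrogen that carries the ethyl group, which stands outside the ring, and C9 holds its methyl group and its hydrogen. Formal charges are absent from this structure.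

The reading of the path rests on two conventions. What follows is electronic energy at B3LYP-D3(BJ)/def2-SVP in the gas phase, with each barrier counted from the complex of the two partners, wherever nothing else is named. By bond order is meant the Wiberg bond order in the IAO basis. The new bonds are the ones to watch, C9-S2 and N6-C3. The path runs in one stage.

Where does the transition state lie on this path? The transition state comes at 47% of the stretch of the path in which the bonds change. Is the transition state early or late? Early or late is judged here by the bond orders: on average the two forming bonds have come 36% of their way at the transition state (early under 40%, late over 60%), which makes it early; the place on the way, in per cent of the stretch, is a second measure. At this saddle point, C9-S2 and N6-C3 are the bonds to read: once 47% of the stretch of the path in which the bonds change lies behind, the electronic energy at B3LYP-D3(BJ)/def2-SVP in the gas phase has come to 26.2 kcal/mol above the complex of the two partners; C9-S2 measures 2.51 Å (bond order 0.32), N6-C3 measures 2.05 Å (0.38). How high is the barrier? The climb comes out as a barrier of 26.2 kcal/mol above the complex of the two partners, in electronic energy at B3LYP-D3(BJ)/def2-SVP in the gas phase. Beside it stands a barrier of 26.2 kcal/mol above the complex of the two partners, in electronic energy at ωB97M-V/def2-TZVP//B3LYP-D3(BJ)/def2-SVP in the gas phase.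

Then the atoms C9, S2, N6 and C3 are read once more: once 97% of the stretch of the path in which the bonds change lies behind, the electronic energy at B3LYP-D3(BJ)/def2-SVP in the gas phase has come to 0.1 kcal/mol above the complex of the two partners; C9-S2 measures 1.99 Å (bond order 0.89), N6-C3 measures 1.51 Å (0.95). The point at 97% of that stretch is not the path's end: its energy stands 6.7 kcal/mol above the minimum at the product end of the path. The step has a reaction energy that comes to -6.6 kcal/mol between the minima at the two ends of the path, in electronic energy at B3LYP-D3(BJ)/def2-SVP in the gas phase. B3LYP-D3(BJ)/def2-SVP puts this step's reaction energy too high: on the same geometries ωB97M-V/def2-TZVP gives -14.7 kcal/mol.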